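In `CC[C:6](C)(C)[C:2]#[N:1]>>CC[C:6](C)(C)[N+:1]#[C-:2]`, the reacting carbon C6 carries an ethyl group and two methyl groups, and its fourth neighbour is C2, the carbon of a cyano group. What changes in this step is this: a carbon-nitrogen bond forms and a carbon-carbon bond breaks; the class of this step holds steps that start from one molecule, taken from two public data sets and computed anew, that share one pattern of such changes with it. Membership goes by the changing bonds and by which of them share an atom, not by what else the molecule bears; the largest member has 10 non-hydrogen atoms. The reactant is a nitrile, and C6 is a quaternary carbon: its four neighbours are the methylene carbon of the ethyl group, the two methyl carbons and C2. No hydrogen stands on C6, C2 or N1. C2 is joined by a triple bond to N1, and N1 is the end of the chain, with no other neighbour. The molecule holds no ring and no formal charge. The two changing bonds share C6, and C2 and N1, the atoms at their other ends, are bonded to each other. The step takes one molecule to an isomer of the same composition. The C6-C2 bond breaks and the C6-N1 bond forms. The product is an isocyanide, with the tert-pentyl group now on nitrogen through the new C6-N1 bond. N1 bears C6 and C2 and a formal positive charge; C2 is the end of the chain, bonded to N1 alone, with a formal negative charge. Geometries from B3LYP-D3(BJ)/def2-SVP; on them electronic energies in the gas phase, barriers from the minimum at the reactant end of the path. This step's barrier reads 62.8 kcal/mol at B3LYP-D3(BJ)/def2-SVP and 58.5 kcal/mol at ωB97M-V/def2-TZVP, a move by -4.3 kcal/mol. The 297 steps of its class computed alike show -1.9 kcal/mol in the median for that change, eight of ten between -5.2 kcal/mol and +5.7 kcal/mol: this step lies inside that span. A median move of -1.9 kcal/mol is less than the scatter around it: the allowance counts for more than the median; for a next step of this class computed alike, add the class's median to its barrier at B3LYP-D3(BJ)/def2-SVP and allow 7.6 kcal/mol either way for the barrier at ωB97M-V/def2-TZVP: in the class itself that held for eight of ten or more of the steps. With nothing added this step's barriers at B3LYP-D3(BJ)/def2-SVP and at ωB97M-V/def2-TZVP lie 4.3 kcal/mol apart; the class's median added gives a sum of 60.9 kcal/mol, 2.4 kcal/mol away: within the allowance. This step is itself among the 297 steps counted.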